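B: How far apart do the two reacting carbons stand at the transition state, and how high does the barrier lie?

A: Take the step as drawn: `C[C@@]12[C@@H]3[C@@]4(c5c(c(C=C)c(C)[c:9]c5OC[CH:2]=[CH2:6])[C@H](O)[C@H]3OC1=O)C[C@H]4CC2>>C=Cc1c2c([C@@]34C[C@H]4CC[C@@]4([C@H]3[C@H](OC4=O)[C@H]2O)C)c2[c:9](c1C)[C@@H:2](CO2)[CH2:6]`. This is a five-membered ring closure by an aryl radical onto an allyl group.

B: What do you see around the radical carbon?

A: C9 is a carbon of the benzene ring with an open valence. One ring neighbour bears the oxygen, and the other bears a methyl group. The oxygen carries a methylene group, which carries C2, and C2 is double-bonded to the terminal C6.

B: Which bonds have to change?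

A: C2-C9 forms, and it is the one new bond. C6-C2 turns into a single bond. In the product, C6 is a methylene radical carbon attached to C2, and the new ring runs through C9, C2, the methylene carbon, the oxygen and the ring carbon bearing that oxygen.

B: How much does the double bond change at the transition state, and how far is the new bond from forming?

A: The optimised reactant has C6-C2 measuring 1.32 Å at the path's reactant end. In the calculation, the transition state has C2-C9 measuring 2.34 Å at the transition state and a C6-C2 distance of 1.34 Å in the transition structure. The product has C2-C9 measuring 1.53 Å at the path's product end and a C6-C2 distance of 1.48 Å at the path's product end.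

B: Now the energies. What does this step cost?

A: For the energies, the zero is the minimum at the start of the path, in gas-phase electronic energy. The coordinates and energies were taken from OrbMol v2, a neural network potential. The calculation puts the climb at a 2.2 kcal/mol barrier. The barrier comes from one starting conformer.

B: And where does the step finish?

A: The step comes out with a reaction energy of -33.5 kcal/mol between the minima at either end. The potential imitates ωB97M-V with def2-TZVPD.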